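`C1C[CH:3]([B:5]2OCCO2)C1.C[C:4](=[O:2])[OH:6]`

Notes on one saddle point, for later. On the left, B5 sits directly on C3, a carbon of a four-membered carbon ring, and B5 also belongs to a five-membered ring with two oxygens and two carbons. In the acid, C4 carries a methyl group, a doubly bonded O2 and O6, and O6 carries H6. The whole reaction as drawn: `C1C[CH:3]([B:5]2OCCO2)C1.C[C:4](=[O:2])[OH:6]>>C1C[CH2:3]C1.C[C:4]([O:2][B:5]1OCCO1)=[O:6]`. Reading the two sides against each other: B5-C3 breaks, H6-O6 breaks, B5-O2 forms, C3-H6 forms. Inside the acid fragment, C4-O2 drops to a single bond and O6-C4 gains double-bond character.

As drawn, from left to right, this step is a protonolysis of a carbon-boron bond by a carboxylic acid through a six-membered ring.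

So how high is this step? One saddle point can carry several numbers, all correct, and I want them kept apart. From where is the barrier counted? How far does the number move when the geometries stay and the level changes? And how far when the medium changes?

Start with the convention: barriers are counted from the separated molecules; unless something else is named they are given in electronic energy, in the gas phase, at ωB97M-V/def2-TZVP//B3LYP-D3(BJ)/def2-SVP. On that count the step has a barrier of 23.8 kcal/mol in electronic energy above the separated molecules at ωB97M-V/def2-TZVP//B3LYP-D3(BJ)/def2-SVP in the gas phase.

Now the other zero. The two partners also form a complex, and that minimum at the reactant end of the path is a starting point of its own. Counted from there, the step has a barrier of 33.9 kcal/mol in electronic energy above the complex of the two partners at ωB97M-V/def2-TZVP//B3LYP-D3(BJ)/def2-SVP in the gas phase.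

The gap between the two zeros can also be read at the level that produced the geometries. Counted from the complex of the two partners the barrier in electronic energy at B3LYP-D3(BJ)/def2-SVP in the gas phase is 14.6 kcal/mol higher than counted from the separated molecules. Keep basis-set superposition in mind: with a double-zeta basis, partners that sit close use each other's basis functions, so the complex and the saddle point both come out a few kcal/mol too low relative to the separated molecules.

Next the zero stays put, the structures stay put, and only the level moves. With the saddle point and the minima on both sides kept as optimised at B3LYP-D3(BJ)/def2-SVP, the barrier in electronic energy above the separated molecules in the gas phase comes to 19.7 kcal/mol at B3LYP-D3(BJ)/def2-SVP, 27.0 kcal/mol at B3LYP-D3(BJ)/def2-TZVP, 27.7 kcal/mol at ωB97X-D/6-311+G(d,p), 21.0 kcal/mol at ωB97X-D/def2-SVP and 23.8 kcal/mol at ωB97M-V/def2-TZVP.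

Each of the other levels can also be noted as a shift against the level of the geometries, and three of those shifts are worth writing out. In electronic energy in the gas phase, the change from B3LYP-D3(BJ)/def2-SVP to ωB97X-D/def2-SVP//B3LYP-D3(BJ)/def2-SVP raises the barrier, counted from the separated molecules, by 1.3 kcal/mol. Next to it, in electronic energy in the gas phase, the change from B3LYP-D3(BJ)/def2-SVP to B3LYP-D3(BJ)/def2-TZVP//B3LYP-D3(BJ)/def2-SVP raises the barrier, counted from the separated molecules, by 7.3 kcal/mol. Last in this row, in electronic energy in the gas phase, the change from B3LYP-D3(BJ)/def2-SVP to ωB97X-D/6-311+G(d,p)//B3LYP-D3(BJ)/def2-SVP raises the barrier, counted from the separated molecules, by 8.0 kcal/mol.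

The medium comes last, with two solvents and two continuum models for each. Going from the gas phase to a conductor-like polarizable continuum model of toluene at B3LYP-D3(BJ)/def2-SVP, in electronic energy, raises the barrier, counted from the separated molecules, by 1.2 kcal/mol, and going from the gas phase to the SMD (solvation model based on density) continuum model of toluene at B3LYP-D3(BJ)/def2-SVP, in electronic energy, raises the barrier, counted from the separated molecules, by 1.3 kcal/mol. For the other solvent, going from the gas phase to a conductor-like polarizable continuum model of acetonitrile at B3LYP-D3(BJ)/def2-SVP, in electronic energy, raises the barrier, counted from the separated molecules, by 2.2 kcal/mol, and going from the gas phase to the SMD (solvation model based on density) continuum model of acetonitrile at B3LYP-D3(BJ)/def2-SVP, in electronic energy, raises the barrier, counted from the separated molecules, by 1.9 kcal/mol.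

Where does the step lead? The step ends with a reaction energy in electronic energy between the minima at the two ends of the path at ωB97M-V/def2-TZVP//B3LYP-D3(BJ)/def2-SVP in the gas phase that comes to -11.7 kcal/mol. The same path has a reaction energy in electronic energy between the minima at the two ends of the path at B3LYP-D3(BJ)/def2-SVP in the gas phase that comes to -11.3 kcal/mol.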